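Okay, groups on the metal first, with the whole step laid out. `[Rh+2:4]<-1<-2<-3<-4([O:3]C(=[O:5])C)(<-[n:2]5c(ccc6c(cc(Br)c(c65)O)Br)-c5nccc[cH:6]5)<-[cH]5[cH-]1[cH]4[cH]2[cH]35>>[Rh+2:4]<-1<-2<-3<-4<-5(<-[cH]6[cH-]1[cH]2[cH]3[cH]64)(<-[O:3]=C([OH:5])C)[c:6]1cccnc1-c1[n:2]5c2c(O)c(cc(Br)c2cc1)Br` An arrow shows a ligand atom that lends electrons to the metal, and arrows from neighbouring carbons stand together for one side-on hold. At the start Rh4 holds cyclopentadienyl and acetate. The acetate sits on the metal through O3, and O5 hangs free. N2 of a quinoline is also on Rh4, and that quinoline carries bromine atoms, a hydroxyl group and a pyridine ring, whose C6 holds H6. Though it is not drawn, at the start C6 is in contact with Rh4. What happens here is a carbon-hydrogen cleavage at rhodium in which a bound carboxylate takes the hydrogen. As drawn, Rh4-C6 and H6-O5 form, and C6-H6 breaks. After the step, C6 and N2 both sit on Rh4 in a metallacycle, and the acetic acid stays on through its carbonyl oxygen O3, with the former H6 now on O5. The energies and structures are those of OrbMol v2, a neural network potential.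

The forecaster worked from the structures, the kind of step and a remark on the starting form, with no number in hand. It read the cationic rhodium with its bare cyclopentadienyl ring as fairly electrophilic, saw O5 as a free internal base, and took the existing contact at the ring as paying much of the cost of approach, which pointed to a modest barrier. The pyridine ring made C6-H6 fairly acidic, it reasoned, and that favoured a proton-transfer-like saddle point with strong metal-carbon development. Against this, the crowded quinoline had to twist towards planarity to form the metallacycle, and the hydroxyl group might hydrogen-bond to acetate, stabilising the start and weakening O5 as a base. For the product it weighed a strong rhodium-aryl bond and a chelate against the anionic acetate becoming a weakly held neutral acid, with some of that loss won back through hydrogen bonding, and it settled on a step about level or slightly uphill. At the saddle point it pictured the metal-carbon bond almost formed and the carbon-hydrogen bond clearly stretched, with the proton about midway to O5.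

Now the calculation. OrbMol v2 aims to copy ωB97M-V/def2-TZVPD; a small network trained at this level on similar steps corrected its electronic energies. The system is a cation with one charge, taken without a counterion. The measure is gas-phase electronic energy, from the starting minimum. The path comes out with a 6.8 kcal/mol barrier. The path was traced from one starting conformer. The barrier counts from the form with a free carboxylate arm, not from the chelate. The guess for the barrier, 13.0 kcal/mol, lay 6.2 kcal/mol too high. Counted from the start, the final form is 16.4 kcal/mol lower. The guess for end minus start, 1.0 kcal/mol, turned out 17.4 kcal/mol too high. Zero-point energy is missing from the electronic energies, and a hydrogen moves in this step.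

Next, the atoms that move, taken one bond at a time. Rh4-C6 moves from 2.51 Å through 2.21 Å in the transition state to 2.01 Å. On Rh4-C6 in the transition structure the forecaster gave 2.19 Å, which is 0.02 Å too short. C6-H6 runs from 1.08 Å before the step to 1.26 Å at the saddle. The guess for C6-H6 in the transition structure, 1.38 Å, ended up 0.12 Å too long. H6-O5 moves from 1.41 Å at the saddle point to 0.98 Å after the step. The angle C6-H6-O5 measures 167° at the transition state. Rh4-O3 measures 2.07 Å in the transition state, against 2.02 Å before the step and 2.14 Å after the step. At the saddle point the angle O3-Rh4-C6 comes to 99°, and the angle N2-Rh4-C6 passes from 78° at the saddle point to 79° after the step.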